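Begin at the reactant end of the path, with the left side of this scheme in front of you: `CC(C)(C)[C:7](=[O:2])[N-:6][N+:3]#[C:4]c1cccc(F)c1>>CC(C)(C)[c:7]1[o:2][c:4](-c2cccc(F)c2)[n:3][n:6]1`. The step drawn here, read from left to right, is a ring closure of an N-acyl nitrile imine to a 1,3,4-oxadiazole.

Take the left side atom by atom. A tert-butyl group stands on C7. C7 carries O2 as a carbonyl oxygen, and C7 is also bonded to N6. N6 bears a formal negative charge, and its neighbour N3 bears a formal positive charge. N3 is joined to C4 by a triple bond, and C4 holds a phenyl ring with a fluorine in the meta position. Notice that O2 and C4 share no bond on this side.

Now read the right side, `CC(C)(C)[c:7]1[n:6][n:3][c:4](-c2cccc(F)c2)[o:2]1`. It holds a five-membered ring with one oxygen, two nitrogens and two carbons. Go round that ring and you meet C7, O2, C4, N3 and N6, in that order. The tert-butyl group stays on C7, and the fluorophenyl ring stays on C4. You have one molecule on each side of the arrow, with the same atoms joined anew.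

One bond forms, C4-O2, and it closes the ring. In the drawing, C7-O2 drops to a single bond and N6-C7 rises to a double bond. C4-N3, a triple bond on the left, stands in the ring on the right. Keep your eye on C4-O2 as we walk the path from left to right.

You need two conventions for this walk. Bond orders are Wiberg bond orders in the IAO basis and charges are IAO charges. What follows is electronic energy at B3LYP-D3(BJ)/def2-SVP in the gas phase, with each barrier counted from the minimum at the reactant end of the path, wherever nothing else is named. The path runs in one stage.

Where does the transition state lie? The transition state comes at 30% of the stretch of the path in which the bonds change. Look at C4 and O2 there: at 30% of the stretch of the path in which the bonds change, the electronic energy at B3LYP-D3(BJ)/def2-SVP in the gas phase is 6.3 kcal/mol above the minimum at the reactant end of the path, with C4-O2 at 2.30 Å (bond order 0.21).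

How far has C4-O2 come at the transition state? Early or late is judged here by the bond order: the forming bond has come 16% of its way at the transition state (early under 40%, late over 60%), which makes it early; the place on the way, in per cent of the stretch, is a second measure.

How high is the barrier? The calculation gives a barrier that comes to 6.3 kcal/mol above the minimum at the reactant end of the path, in electronic energy at B3LYP-D3(BJ)/def2-SVP in the gas phase. Beside it stands a barrier that comes to 4.9 kcal/mol above the minimum at the reactant end of the path, in electronic energy at ωB97M-V/def2-TZVP//B3LYP-D3(BJ)/def2-SVP in the gas phase.

Where on the path is C4-O2 midway through its change? C4-O2 has made half of its change by 64% of the stretch of the path in which the bonds change.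

Now look at C4 and O2 once more: at 77% of the stretch of the path in which the bonds change, the electronic energy at B3LYP-D3(BJ)/def2-SVP in the gas phase is 5.6 kcal/mol below the minimum at the reactant end of the path, with C4-O2 at 1.73 Å (bond order 0.74). From the point at 77% of that stretch the energy has 27.5 kcal/mol yet to fall to the minimum at the product end of the path. The step carries a reaction energy of -33.1 kcal/mol between the minima at the two ends of the path, in electronic energy at B3LYP-D3(BJ)/def2-SVP in the gas phase. With the geometries unchanged, a better level, ωB97M-V/def2-TZVP, gives this step a reaction energy of -43.0 kcal/mol.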